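How high is the barrier of this step, `[CH3:6][C@@:9](c1scc(n1)C)([O:8][C:7](=[O:4])C)c1c2c(scc2)ncn1>>[OH:4][C:7](C)=[O:8].c1csc2c1c([C:9](c1nc(cs1)C)=[CH2:6])ncn2`, and what do the changing bonds look like at its transition state?

On seeing these structures, the forecaster pictured one concerted step with O8-C9 stretched much further than C6-H6. It expected a tight ion pair with appreciable positive charge on C9.

Read left to right, the step is a loss of acetic acid from an acetate.

Let us read the drawing together. In the reactant, C9 carries four groups: the acetate oxygen O8, the methyl carbon C6, a methylthiazole ring and a fused ring system that holds sulfur and two nitrogens. Across the arrow, O8-C9 and C6-H6 break and O4-H6 forms. C7-O4 falls to a single bond, while C7-O8 and C9-C6 each rise to a double bond.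

Now for the height you asked about. The forecaster reasoned that a tertiary C9 should lower the barrier compared with primary or secondary acetates. It reasoned that the thiazole and the fused pyrimidine were electron-poor and would stabilise a cationic centre much less than a phenyl group. The forecaster thought the sulfur and the thiophene part would give some donation and partly compensate. It concluded that the barrier should resemble that of a simple tertiary alkyl acetate.

For the geometry, the forecaster reasoned that poor donors would keep O8-C9 slightly less extended than in a fully cation-stabilised case. It expected C6-H6 to be moderately stretched.

With that reasoning laid out, we can turn to the calculation.

Behind the coordinates and energies stands OrbMol v2, a neural network potential. The potential approximates ωB97M-V/def2-TZVPD. The electronic energies were corrected by a small network trained on related steps at the potential's target DFT level. From here on, barriers start from the path's first minimum, as gas-phase electronic energy.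

Take the height first. The step has a barrier that comes to 44.3 kcal/mol. The blind guess of 40.0 kcal/mol for the barrier ended up 4.3 kcal/mol too low. Beside it stands an energy of reaction of 0.3 kcal/mol from start to end of the path, the products lying together as one complex. The barrier is that of a single initial conformer.

Your second question concerns the bonds, so we need one definition: GFN2-xTB provided the Wiberg bond orders. The saddle point shows O4-H6 with a bond order of 0.27 in the transition structure and O8-C9 with a bond order of 0.21, along with C6-H6 with a bond order of 0.55. Around the acetate carbon, the same structure has C7-O4 with a bond order of 1.43 and C7-O8 with a bond order of 1.48. The alkene bond appears there as C9-C6 with a bond order of 1.29.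

Now the lengths, one bond at a time. The new bond to hydrogen appears as O4-H6 at 1.42 Å in the transition state and O4-H6 at 1.00 Å in the path's last minimum. The carbon-oxygen bond that breaks has O8-C9 of length 1.44 Å at the path's reactant end and O8-C9 at 2.15 Å in the transition structure. The guess of 2.25 Å for O8-C9 ended up 0.10 Å too long. The carbon-hydrogen bond that breaks has C6-H6 of length 1.09 Å at the start of the path and C6-H6 at 1.24 Å at the saddle point. The guess of 1.28 Å for C6-H6 was 0.04 Å too long. Zero-point energy is left out of the electronic energies, while a hydrogen moves in this step. The drawing leaves out a hydrogen bond from the former H6 to a ring nitrogen, present at the end.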